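One bond has to form and one has to break in `CCCc1c[c:11]([O:7][CH2:9][CH:6]=[CH2:8])[cH:4][cH:1][cH:2]1>>CCCC1=C[C:11](=[O:7])[C@@H:4]([CH2:8][CH:6]=[CH2:9])[CH:1]=[CH:2]1`: C4-C8 forms and O7-C9 breaks. As drawn, from left to right, this step is a Claisen-type [3,3]-sigmatropic rearrangement of an allyl vinyl or allyl aryl ether, sulfide or amine.

O7 joins the ring carbon C11 to the methylene carbon C9, and C6 and C8 complete the allyl chain, with C8 as its terminal carbon. C4 is the ring carbon next to C11. In the drawn product, C11-O7 rises to a double bond, C9-C6 rises to a double bond and C6-C8 drops to a single bond. Within the ring of six carbons, C4-C11 and C4-C1 drop to single bonds and C1-C2 rises to a double bond. C4 now carries a hydrogen and, through C8, the allyl group.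

The structures of the reactant, the saddle point and the product were optimised at B3LYP-D3(BJ)/def2-SVP in gas phase. In the optimised saddle point, six of the labelled atoms form a ring with a boat shape, and a bond that changes lies outside that ring. How high does this saddle point stand, and what separates the two ends of the step? Energies are given in electronic energy at B3LYP-D3(BJ)/def2-SVP in the gas phase and a barrier is counted from the reactant at its lowest located minimum, unless something else is named. For the climb, the calculation gives a 38.0 kcal/mol barrier in electronic energy above the reactant at its lowest located minimum at B3LYP-D3(BJ)/def2-SVP in the gas phase. The step carries a 9.1 kcal/mol reaction energy in electronic energy between the reactant and the product, each at its lowest located minimum at B3LYP-D3(BJ)/def2-SVP in the gas phase.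

What does PBE0-D3(BJ)/def2-SVP give, a level that keeps the basis set of the geometry's own level? As a single point on the same structures, it yields a 41.9 kcal/mol barrier in electronic energy above the reactant at its lowest located minimum at PBE0-D3(BJ)/def2-SVP//B3LYP-D3(BJ)/def2-SVP in the gas phase. The step here carries an 8.9 kcal/mol reaction energy in electronic energy between the reactant and the product, each at its lowest located minimum at PBE0-D3(BJ)/def2-SVP//B3LYP-D3(BJ)/def2-SVP in the gas phase. In direct terms, from B3LYP-D3(BJ)/def2-SVP to PBE0-D3(BJ)/def2-SVP//B3LYP-D3(BJ)/def2-SVP the barrier, counted from the reactant at its lowest located minimum, rises by 3.9 kcal/mol; both barriers are in electronic energy in the gas phase.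

What of M06-2X/6-311+G(d,p), where the basis set changes as well? These single points yield a 44.9 kcal/mol barrier in electronic energy above the reactant at its lowest located minimum at M06-2X/6-311+G(d,p)//B3LYP-D3(BJ)/def2-SVP in the gas phase. For the two ends of the step there is a 9.0 kcal/mol reaction energy in electronic energy between the reactant and the product, each at its lowest located minimum at M06-2X/6-311+G(d,p)//B3LYP-D3(BJ)/def2-SVP in the gas phase. Set against the starting level, from B3LYP-D3(BJ)/def2-SVP to M06-2X/6-311+G(d,p)//B3LYP-D3(BJ)/def2-SVP the barrier, counted from the reactant at its lowest located minimum, rises by 6.9 kcal/mol; both barriers are in electronic energy in the gas phase.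

And ωB97X-D/6-311+G(d,p), which has the basis set just used? The saddle point now stands at a 42.9 kcal/mol barrier in electronic energy above the reactant at its lowest located minimum at ωB97X-D/6-311+G(d,p)//B3LYP-D3(BJ)/def2-SVP in the gas phase. The two ends are separated by a 5.3 kcal/mol reaction energy in electronic energy between the reactant and the product, each at its lowest located minimum at ωB97X-D/6-311+G(d,p)//B3LYP-D3(BJ)/def2-SVP in the gas phase. Here, from B3LYP-D3(BJ)/def2-SVP to ωB97X-D/6-311+G(d,p)//B3LYP-D3(BJ)/def2-SVP the barrier, counted from the reactant at its lowest located minimum, rises by 4.9 kcal/mol; both barriers are in electronic energy in the gas phase.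

The same functional stands with another basis set in ωB97X-D/def2-TZVP: what does it give? The calculation arrives at a 44.6 kcal/mol barrier in electronic energy above the reactant at its lowest located minimum at ωB97X-D/def2-TZVP//B3LYP-D3(BJ)/def2-SVP in the gas phase. The step carries a 7.0 kcal/mol reaction energy in electronic energy between the reactant and the product, each at its lowest located minimum at ωB97X-D/def2-TZVP//B3LYP-D3(BJ)/def2-SVP in the gas phase. For this final pair of levels, from B3LYP-D3(BJ)/def2-SVP to ωB97X-D/def2-TZVP//B3LYP-D3(BJ)/def2-SVP the barrier, counted from the reactant at its lowest located minimum, rises by 6.6 kcal/mol; both barriers are in electronic energy in the gas phase.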